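What does this nitrile oxide do to this aldehyde, and how high is the barrier of the step?

Five atoms make up the ring in which the bonds change at the saddle point, and the labels in `C[C:6]#[N+:4][O-:9].CO[C@@H](C)[CH:2]=[O:1]>>CO[C@@H](C)[C@@H:2]1[O:9][N:4]=[C:6](C)[O:1]1` name them: C6, N4 and O9 from one molecule, C2 and O1 from the other.

The step drawn here, read from left to right, is a 1,3-dipolar cycloaddition of a nitrile oxide to a carbonyl group.

Take the left-hand molecule, `C[C:6]#[N+:4][O-:9]`. C6 carries a methyl group and is joined to N4 by a triple bond. N4 bears a formal positive charge, and O9, bonded to N4 at the other end of the chain, bears a formal negative charge.

The right-hand molecule, `CO[C@@H](C)[CH:2]=[O:1]`, is an aldehyde. C2 bears one hydrogen and is joined to O1 by a double bond. Its remaining bond goes to a stereocentre that carries a methoxy group, a methyl group and a hydrogen. That stereocentre stands outside the five reacting atoms, and its configuration is drawn the same on both sides of the reaction.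

Now the changes. Two bonds form, and each of them joins the two molecules. C6-O1 is a new bond, between the carbon of the nitrile oxide and the oxygen of the aldehyde. O9-C2 is the other new bond, between the oxygen of the nitrile oxide and the carbon of the aldehyde. C6-N4 drops from a triple to a double bond. O1-C2 drops to a single bond.

What is new in the product, `CO[C@@H](C)[C@@H:2]1[O:9][N:4]=[C:6](C)[O:1]1`, is a ring running from C2 through O9, N4, C6 and O1 back to C2. C6 now bears the methyl group, O1 and a double bond to N4. C2 bears its hydrogen, the side chain and both ring oxygens, and it is drawn as a stereocentre of its own. The formal charges on N4 and O9 are gone.

Counted from the separated molecules; in this class two molecules meet at the saddle point; all at B3LYP-D3(BJ)/def2-SVP, geometries and harmonic frequencies too, as ideal gases at 298.15 K and 1 atm each.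

From electronic to Gibbs free energy a barrier adds three changes: zero-point energy, thermal enthalpy, and entropy times minus the temperature.

In electronic energy 7.8 kcal/mol, in free energy 20.7 kcal/mol: this reaction's correction comes to +12.9 kcal/mol.

By itself the entropy term is +12.4 kcal/mol: two molecules that moved freely are one unit at the saddle point, and that motion is now vibration.

Over 47 counted reactions of the class: a median of +13.7 kcal/mol, +12.7 kcal/mol to +14.8 kcal/mol for four in five; here it lies inside that range.

What to try on a further reaction of the class: add 13.7 kcal/mol, allow a margin of 1.1 kcal/mol; at least four cases in five stayed inside that.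

For this reaction the sum is 21.5 kcal/mol, the computed barrier 20.7 kcal/mol: a gap of 0.8 kcal/mol, inside the margin.

How often such an estimate holds was counted on some computed cases of the class; for further cases it may hold less often.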